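Read the drawing with me, and start with the groups on and next to the reacting atoms: `[H]/N=[C:6](/C)[CH2:9]CC.C[OH:3]>>[H]/N=[C:6](/C)[O:3]C.CC[CH3:9]`. The steps of one class all share one pattern of changing bonds between the same elements; in this step a carbon-hydrogen bond forms, a carbon-oxygen bond forms, a carbon-carbon bond breaks and a hydrogen-oxygen bond breaks; the members are steps that start from two molecules, taken from a public data set and computed anew. In the steps of one class the same bonds change and the same ones share an atom; the members have at most 10 non-hydrogen atoms.

What sits on C6? You find three neighbours there: the imine nitrogen, joined by a double bond, a methyl group, and C9. And C9? It is the methylene end of a propyl chain, bearing two hydrogens and an ethyl group beside its bond to C6. The nitrogen of the imine `[H]/N=C(/C)CCC` carries one hydrogen. The other partner is methanol, `C[OH:3]`, where O3 bears a methyl group and H3.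

Which bonds change? There are four of them. C9-C6 breaks and H3-O3 breaks, while C9-H3 forms and C6-O3 forms. At the saddle point, C6, C9, H3 and O3 are the reacting atoms, and they form a ring of four atoms.

What is new on the right? In `[H]/N=[C:6](/C)[O:3]C`, C6 now bears O3 where the propyl chain stood, and O3 links C6 to its methyl group. The other product is propane, `CC[CH3:9]`, and there C9 is a methyl carbon bearing the former H3, two further hydrogens and the ethyl group.

The two barriers told here count from the separated molecules; in this class two molecules meet at the saddle point; all at B3LYP-D3(BJ)/def2-SVP in the gas phase, the geometries and harmonic frequencies too. The zero-point energy is the vibrational energy left at absolute zero; the saddle point's share less the starting point's is added to the electronic barrier. A correction of -4.3 kcal/mol leads from this step's barrier of 71.1 kcal/mol in electronic energy to 66.8 kcal/mol with zero-point energy. Four in five of 66 counted steps of the class show a correction from -4.1 kcal/mol to -1.3 kcal/mol, median -3.2 kcal/mol; this step's correction lies under that range. An estimate for a further step of the class: its electronic barrier with 3.2 kcal/mol taken off, give or take 1.9 kcal/mol; at least four counted steps in five bear that out. 71.1 kcal/mol less 3.2 kcal/mol leaves 67.9 kcal/mol; computed: 66.8 kcal/mol; the gap, 1.1 kcal/mol, lies inside the margin; the margin is the longer of that range's two sides from the median, so a step beyond the end nearer the median can still lie inside it. On the same geometries the more reliable ωB97M-V/def2-TZVP gives this step an electronic barrier of 80.7 kcal/mol.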